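How high is the barrier of this step, and how much does that number depend on the level of theory?

Let us begin with the bonds, as they appear in `C1CC1[N+:1](=[CH2:8])[O-:7].C1C[CH:9]=[CH:4]O1>>C1C[C@H:9]2[O:7][N:1](C3CC3)[CH2:8][C@H:4]2O1`: C8-C4 and O7-C9 are the two that have to be made. In exchange, C8-N1 drops to a single bond, and C4-C9 drops to a single bond. As drawn, from left to right, this step is a 1,3-dipolar cycloaddition of a nitrone to an alkene.

Now read the partners. In `[CH2:8]=[N+:1]([O-:7])C1CC1`, N1 carries the formal plus charge, the three-membered carbon ring, the methylene carbon C8 and the oxygen O7, which carries the formal minus charge. In `[CH:9]1=[CH:4]OCC1`, a five-membered ring, C4 is bonded to the ring oxygen and C9 to a ring methylene group. The product `C1C[C@H:9]2[O:7][N:1](C3CC3)[CH2:8][C@H:4]2O1` holds a new five-membered ring of O7, N1, C8, C4 and C9, and it shares C4-C9 with the old ring.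

The saddle point is exo, and its reacting atoms form a ring of five atoms. That structure and the minima on both sides were optimised at B3LYP-D3(BJ)/def2-SVP, and every other level here is a single point on those geometries. So two questions are open. What barrier does each level give, and how far does each one stand from the geometry's own level?

For the energies, the level is B3LYP-D3(BJ)/def2-SVP in the gas phase, the energies are given in electronic energy and a barrier is counted from the separated molecules, unless something else is named. The geometry's own level supplies the starting figure, a barrier of 9.8 kcal/mol at B3LYP-D3(BJ)/def2-SVP in the gas phase, in electronic energy, above the separated molecules. The first single point yields a barrier of 16.8 kcal/mol at B3LYP/6-31G(d)//B3LYP-D3(BJ)/def2-SVP in the gas phase, in electronic energy, above the separated molecules. The second brings a barrier of 14.7 kcal/mol at B3LYP-D3(BJ)/def2-TZVP//B3LYP-D3(BJ)/def2-SVP in the gas phase, in electronic energy, above the separated molecules. A second functional enters with a barrier of 12.3 kcal/mol at ωB97X-D/def2-SVP//B3LYP-D3(BJ)/def2-SVP in the gas phase, in electronic energy, above the separated molecules. The same functional with its other basis set comes to a barrier of 15.1 kcal/mol at ωB97X-D/6-311+G(d,p)//B3LYP-D3(BJ)/def2-SVP in the gas phase, in electronic energy, above the separated molecules.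

What about the other end of the path, where `C1C[C@H]2ON(C3CC3)C[C@H]2O1` stands? The geometry's own level has a -32.6 kcal/mol reaction energy at B3LYP-D3(BJ)/def2-SVP in the gas phase, in electronic energy, between the separate, relaxed molecules of the two sides. The single points follow in the same sequence, beginning with a -28.7 kcal/mol reaction energy at B3LYP/6-31G(d)//B3LYP-D3(BJ)/def2-SVP in the gas phase, in electronic energy, between the separate, relaxed molecules of the two sides. Next stands a -26.6 kcal/mol reaction energy at B3LYP-D3(BJ)/def2-TZVP//B3LYP-D3(BJ)/def2-SVP in the gas phase, in electronic energy, between the separate, relaxed molecules of the two sides. The second functional supplies a -38.9 kcal/mol reaction energy at ωB97X-D/def2-SVP//B3LYP-D3(BJ)/def2-SVP in the gas phase, in electronic energy, between the separate, relaxed molecules of the two sides. The remaining level gives a -35.1 kcal/mol reaction energy at ωB97X-D/6-311+G(d,p)//B3LYP-D3(BJ)/def2-SVP in the gas phase, in electronic energy, between the separate, relaxed molecules of the two sides.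

Back to the barrier, then, and to the gap between each single point and the starting figure. Taking the levels in the same sequence, with B3LYP-D3(BJ)/def2-SVP as the reference, B3LYP/6-31G(d)//B3LYP-D3(BJ)/def2-SVP gives a barrier, counted from the separated molecules, that is 7.0 kcal/mol higher, in electronic energy in the gas phase. Next, with B3LYP-D3(BJ)/def2-SVP as the reference, B3LYP-D3(BJ)/def2-TZVP//B3LYP-D3(BJ)/def2-SVP gives a barrier, counted from the separated molecules, that is 4.9 kcal/mol higher, in electronic energy in the gas phase. For the second functional, with B3LYP-D3(BJ)/def2-SVP as the reference, ωB97X-D/def2-SVP//B3LYP-D3(BJ)/def2-SVP gives a barrier, counted from the separated molecules, that is 2.5 kcal/mol higher, in electronic energy in the gas phase. Finally, with B3LYP-D3(BJ)/def2-SVP as the reference, ωB97X-D/6-311+G(d,p)//B3LYP-D3(BJ)/def2-SVP gives a barrier, counted from the separated molecules, that is 5.3 kcal/mol higher, in electronic energy in the gas phase.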